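Which bonds change in `CO[C:1]1=[C:9](C(C)(C)C)[CH2:4][S:3](=O)(=O)[CH2:5]1>>CO[C:1]([C:9](C(C)(C)C)=[CH2:4])=[CH2:5].O=[S:3]=O`, and how high is the barrier of this step?

C4-S3 and C5-S3 have to break; these are the two bonds that are lost, and no bond forms between atoms that were apart. The other changes are changes of order along the carbon chain: C4-C9 rises to a double bond, C1-C5 rises to a double bond, and C9-C1 drops to a single bond.

The reactant `CO[C:1]1=[C:9](C(C)(C)C)[CH2:4][S:3](=O)(=O)[CH2:5]1` is a five-membered ring made of C1, C9, C4, S3 and C5. S3 is the sulfur of a sulfone: it carries two oxygens and is bonded to the two methylene carbons C4 and C5. C4 is joined to C9, C5 is joined to C1, and the ring's one carbon-carbon double bond lies between C1 and C9. C1 bears the methoxy group and C9 the tert-butyl group.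

Take S3 out of the ring and a chain of four carbons is left, running C4, C9, C1, C5. The two methylene carbons are its ends. The drawn double bond is gone from the inner pair, and each end of the chain now has a double bond to its neighbour: C4-C9 on one side, C1-C5 on the other, with C9-C1 as the single bond between them.

That chain is the diene `[CH2:5]=[C:1](OC)[C:9](=[CH2:4])C(C)(C)C`, with the methoxy group still on C1 and the tert-butyl group still on C9, both on inner carbons. S3 leaves with its two oxygens as sulfur dioxide, `O=S=O`. The bonds within the methoxy group and the tert-butyl group stay as drawn. One ring molecule thus gives two molecules.

Each number in a solvent rests on single points at the gas-phase geometries, in electronic energy at B3LYP-D3(BJ)/def2-SVP, and is set against the gas phase; the barrier is counted from the minimum at the reactant end of the path; up to 0.5 kcal/mol counts as about the same. For this step the calculation finds a barrier of 17.6 kcal/mol in the gas phase. The conductor-like model raises the barrier by 0.3 kcal/mol in acetonitrile and raises it by 0.3 kcal/mol in toluene: both count as about the same as in the gas phase. SMD raises the barrier by 0.6 kcal/mol in acetonitrile and raises it by 0.6 kcal/mol in toluene. For each solvent the two continuum models, the conductor-like one and SMD, give barriers within 0.5 kcal/mol of each other. The charges are IAO charges. The labelled atoms as drawn are the ring atoms C1, C9, C4, S3 and C5, where C4-S3 and C5-S3 break, C4-C9 and C1-C5 rise to double bonds, and C9-C1 drops to a single bond. At the transition state the labelled atoms bear 0.54 e less charge, signs aside, than at the reactant end of the path. Of every 100 steps computed alike whose labelled atoms bear over 0.10 e less charge, signs aside, at the transition state, acetonitrile in the conductor-like model lowers the barrier in 31, leaves it about the same in 35 and raises it in 34: this step is one of the 35 with about the same barrier; in SMD acetonitrile raises this step's barrier. This step's gas-phase barrier is better taken from ωB97M-V/def2-TZVP, which on the same geometries gives 31.8 kcal/mol.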